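`C[SiH:8](C)[O:9]/[C:1](C(F)(F)F)=[CH:6]\[C:3](CC#N)=[O:4]`

Start at the two ends of this molecule: a trifluoromethyl group sits on C1, a methylene arm carrying a cyano group sits on C3, and a silicon, Si8, sits on O9, the oxygen attached to C1. Here is the step as drawn: `C[SiH:8](C)[O:9]/[C:1](C(F)(F)F)=[CH:6]\[C:3](CC#N)=[O:4]>>C[SiH:8](C)[O:4]/[C:3](CC#N)=[CH:6]\[C:1](C(F)(F)F)=[O:9]`. As drawn, from left to right, this step is a 1,5-shift of a silyl group between the two oxygens of a silyl enol ether of a 1,3-dicarbonyl compound.

What do you have on the left? Si8 bears one hydrogen and two methyl groups, and its fourth bond runs to O9. O9 is singly bonded to C1. C1 carries the trifluoromethyl group and stands in a carbon-carbon double bond to C6. C6 bears one hydrogen and is singly bonded to C3. C3 carries the methylene arm and is doubly bonded to O4. Walk along the chain from O9 and you pass C1, C6 and C3 to reach O4: five atoms, with an oxygen at each end.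

Which bonds change? O4-Si8 forms and O9-Si8 breaks. Four others change order along the chain. C1-O9 rises to a double bond, and O4-C3 drops to a single bond. C3-C6 rises to a double bond, and C6-C1 drops to a single bond. And the groups you started from? The hydrogen and the two methyl groups on Si8, the hydrogen on C6, the trifluoromethyl group and the methylene arm all stay on the atoms that carried them. What is new on the right? C1 is now a ketone carbon bearing the trifluoromethyl group, and C3 is now the enol ether carbon, with Si8 on O4.

Geometries from B3LYP-D3(BJ)/def2-SVP; on them electronic energies in the gas phase, barriers from the reactant at its lowest located minimum. This step's barrier reads 12.1 kcal/mol at B3LYP-D3(BJ)/def2-SVP and 11.4 kcal/mol at ωB97M-V/def2-TZVP, a move by -0.7 kcal/mol. Over 96 steps of the class, computed alike, that change has a median of +0.1 kcal/mol; its middle eight tenths run from -0.4 kcal/mol to +0.6 kcal/mol: this step lies under the lower end of that span. A small median move, +0.1 kcal/mol: what counts on a next step of this class computed alike is the allowance, 0.5 kcal/mol around the barrier at B3LYP-D3(BJ)/def2-SVP with the median added: it held in eight of ten or more of these steps. For this step the sum is 12.2 kcal/mol and the barrier at ωB97M-V/def2-TZVP 11.4 kcal/mol: 0.8 kcal/mol apart, outside the allowance; without the median added the miss is 0.7 kcal/mol; this step is one of the 96 steps counted.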